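On seeing the two structures, the forecaster thought of a ring closure in which the three-atom unit of one molecule adds across the triple bond of the other. The reaction is `CC[CH:8]=[N+:1]=[N-:9].COC(=O)[C:3]#[C:4]C(F)(F)F>>CC[C@@H:8]1[N:1]=[N:9][C:4](C(F)(F)F)=[C:3]1C(=O)OC`. As drawn, C8-C3 forms and N9-C4 forms, and the product holds a ring of five atoms with an ethyl group on C8, the ester group on C3 and the trifluoromethyl group on C4. In what comes below, partner A is `CC[CH:8]=[N+:1]=[N-:9]`, which bears N1, C8 and N9, and partner B is `COC(=O)[C:3]#[C:4]C(F)(F)F`, which bears C3 and C4.

The forecaster reasoned that the ethyl group on the diazo carbon would push the filled frontier orbital of that molecule up in energy. It reasoned that the ester group and the trifluoromethyl group would pull the empty frontier orbital of the alkyne down. A narrow gap between these two orbitals was expected, and the barrier should then be low for an addition of this kind. The forecaster assumed that counting from the complex would place the reference below the free molecules, so the climb should be somewhat greater than from the free molecules.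

For the geometry, the forecaster judged the diazo carbon to be the more nucleophilic end of its molecule. It thought that the empty orbital of the alkyne would have large weight on the carbon next to the ester group, but was probably mistaken to single out that carbon, since an ester tends to put the larger weight on the far carbon, here C4. On the forecaster's premises, the carbon-carbon contact was expected to be the shorter of the two at the saddle point. The terminal nitrogen was thought to be the weaker nucleophile, and its contact with the carbon that bears the trifluoromethyl group should be clearly longer. A low barrier and a strongly energy-releasing ring closure should go with a saddle point that stands close to the reactants, with both new bonds still long.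

The orbital energies come ahead of everything else in the calculation: the gap from the HOMO of partner A to the LUMO of partner B at B3LYP-D3(BJ)/def2-SVP, 3.6 eV, is smaller than the gap from the HOMO of partner B to the LUMO of partner A at B3LYP-D3(BJ)/def2-SVP, 7.2 eV. At the optimised saddle point the reacting atoms form a ring of five atoms, and the vibrational analysis returns a single imaginary frequency of 322i cm-1. The carbon-carbon contact appears as C8-C3 at 2.33 Å at the transition state. The forecast of 2.25 Å for C8-C3 is 0.08 Å shorter than the calculated value and counts as a hit. The other contact appears as N9-C4 at 2.25 Å. On the nitrogen-carbon distance, the forecast of 2.55 Å for N9-C4 is 0.30 Å longer than the calculated value. The guess that the carbon-carbon contact would be the shorter and the nitrogen-carbon contact clearly longer does not hold.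

How far have the bonds changed at this point? For what is counted, the charges are IAO charges and the bond orders are of Wiberg's kind, in the IAO basis, at B3LYP-D3(BJ)/def2-SVP. In these terms the bond order of C8-C3 at the transition state, 0.25, and that of N9-C4, 0.26, are about the same. Measured against the whole change of each bond, C8-C3 has made 24% of its change in bond order at the transition state, and N9-C4 has made 22% of its change in bond order. Inside the two molecules the calculation has C3-C4 with a bond order of 2.46 and N1-N9 with a bond order of 2.29. Regarding the place of the saddle point on the path, the blind forecast that the transition state would be early holds: this is an early transition state. As to the course of the path, along the path the bonds change in one stage.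

The energies remain. The convention is this: unless something else is named, an energy here is an electronic energy at ωB97M-V/def2-TZVP on geometries from B3LYP-D3(BJ)/def2-SVP in the gas phase, and a barrier is counted from the complex of the two partners. The ring closure comes with a reaction energy of -60.5 kcal/mol in electronic energy between the minima at the two ends of the path at ωB97M-V/def2-TZVP//B3LYP-D3(BJ)/def2-SVP in the gas phase. The cost of bringing the two molecules into the shape of the saddle point is split between them, and the electronic distortion energy of partner A at B3LYP-D3(BJ)/def2-SVP in the gas phase, 12.8 kcal/mol, is larger than that of partner B, 9.1 kcal/mol. Against this cost stands an electronic interaction energy of -21.1 kcal/mol between the two distorted partners at the transition state at B3LYP-D3(BJ)/def2-SVP in the gas phase. For the climb itself, the saddle point lies at a barrier of 9.2 kcal/mol in electronic energy above the complex of the two partners at ωB97M-V/def2-TZVP//B3LYP-D3(BJ)/def2-SVP in the gas phase. The blind forecast of 8.0 kcal/mol for the barrier in electronic energy above the complex of the two partners at ωB97M-V/def2-TZVP//B3LYP-D3(BJ)/def2-SVP in the gas phase lies 1.2 kcal/mol under the calculated value and counts as a hit.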